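Bonds to make and break in `[H]/N=[C:2](\C)[O:3]/[C:1](C)=[CH:8]/N>>[H]/N=[C:2](\C)[CH:8](N)[C:1](C)=[O:3]`: C2-C8 is made, C2-O3 is broken. A carbon-carbon bond forms, a carbon-oxygen bond breaks, a carbon-oxygen single bond becomes a double bond and a carbon-carbon double bond becomes a single bond: this pattern the step shares with the other members of its class, steps that start from one molecule, all from a public data set, all recomputed alike. For the class it counts which bonds change and which of them share an atom, nothing else in the molecule; no member has more than 10 non-hydrogen atoms.

Notes to self on the drawing. The reactant is an open chain with no ring in it, and O3 is the bridge, singly bonded to C2 on one side and to C1 on the other. C2 is an imine carbon: it carries a methyl group and a double bond to a nitrogen that bears one hydrogen. C1 is a vinyl carbon: it carries a methyl group and the double bond to C8. C8 carries one hydrogen and an amino group. As drawn, C2 and C8 have no direct bond; the path between them runs through O3 and C1. Neither side has a formal charge. At the saddle point the reacting atoms C1, O3, C2 and C8 form a ring of four atoms. The product is open-chain again and has a ketone at C1: C1-O3 rises to a double bond and C1-C8 drops to a single bond. New in it is the bond C2-C8, which gives C2 a carbon neighbour where O3 stood, and makes C8 a saturated carbon bearing C1, C2, the amino group and its hydrogen.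

Electronic energies in the gas phase, barriers from the minimum at the reactant end of the path; both levels on geometries from B3LYP-D3(BJ)/def2-SVP. The barrier of this step: 55.2 kcal/mol at B3LYP-D3(BJ)/def2-SVP; 56.8 kcal/mol at ωB97M-V/def2-TZVP; the move, +1.6 kcal/mol. In its class, 82 steps computed alike, the same change comes to +1.4 kcal/mol in the median and to between -0.2 kcal/mol and +2.8 kcal/mol in eight of ten: this step lies inside that span. The class moves by +1.4 kcal/mol in the median, by less than its allowance; on a single step the median may help or not; what carries over to a next step computed alike is the barrier at B3LYP-D3(BJ)/def2-SVP plus the class's median, with an allowance of 1.6 kcal/mol, as an estimate of the barrier at ωB97M-V/def2-TZVP: eight of ten or more of the counted steps lay inside. If nothing is added, this step's barrier at B3LYP-D3(BJ)/def2-SVP is 1.6 kcal/mol off the one at ωB97M-V/def2-TZVP; adding the median gives 56.6 kcal/mol and leaves 0.2 kcal/mol: within the allowance. The 82 steps counted include this step.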